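`Clc1cccc([C:4]([CH:9]=[C:1]=[O:10])=[O:3])c1.[CH2:2]=[O:7]`

What changes in this addition when a hydrogen on C2 of the aldehyde is replaced by a trifluoromethyl group?

Let us begin with the drawing of the hydrogen member: `Clc1cccc([C:4]([CH:9]=[C:1]=[O:10])=[O:3])c1.[CH2:2]=[O:7]>>Clc1cccc([C:4]2=[CH:9][C:1](=[O:10])[O:7][CH2:2][O:3]2)c1`. One partner is `[O:10]=[C:1]=[CH:9][C:4](=[O:3])c1cccc(Cl)c1`. Its C1 carries O10 through a double bond and is joined to C9. C9 is joined to C4, and C4 carries O3 and the chlorophenyl ring. The other partner is formaldehyde, `[CH2:2]=[O:7]`, with two hydrogens on C2 and a double bond from C2 to O7. Two bonds form, O3-C2 and C1-O7. C4-C9 rises to a double bond, O3-C4 drops to a single bond, and C2-O7 and C9-C1 drop to single bonds as well. The drawn product holds a six-membered ring.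

The second member keeps all of this and swaps the aldehyde for `[O:7]=[CH:2]C(F)(F)F`. A trifluoromethyl group now stands on C2 in place of one hydrogen. The group therefore sits directly on an atom that receives a new bond, and O7, the neighbour of C2, receives the other new bond.

From the structures one would expect the trifluoromethyl group to pull electron density from C2 and leave that carbon more willing to accept a lone pair of O3. The forecaster reasoned that the same pull would leave the lone pairs of O7 less available for attack on C1. It reasoned that the loss on the C1-O7 side should stay small beside the gain on the O3-C2 side. The forecaster concluded that the trifluoromethyl aldehyde would have the lower barrier. It also guessed how wide the gap would be.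

For the energies, note that barriers are counted from the separated molecules; unless something else is named they are given in electronic energy, in the gas phase, at ωB97M-V/def2-TZVP//B3LYP-D3(BJ)/def2-SVP. The blind forecast that the trifluoromethyl member would have the lower barrier holds: the barrier in electronic energy above the separated molecules at ωB97M-V/def2-TZVP//B3LYP-D3(BJ)/def2-SVP in the gas phase for the trifluoromethyl member, 1.3 kcal/mol, is lower than that for the hydrogen member, 3.0 kcal/mol. As for the gap between the members, the barrier in electronic energy above the separated molecules at ωB97M-V/def2-TZVP//B3LYP-D3(BJ)/def2-SVP in the gas phase of the trifluoromethyl member lies 1.7 kcal/mol below that of the hydrogen member. The blind forecast of 2.5 kcal/mol for the gap by which the trifluoromethyl member would lie below the other, both barriers taken in electronic energy above the separated molecules at ωB97M-V/def2-TZVP//B3LYP-D3(BJ)/def2-SVP in the gas phase, came out 0.8 kcal/mol too large, which counts as a hit.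

Let us now look at each transition state. The bond orders are of Wiberg's kind, in the IAO basis and the charges are IAO charges, at B3LYP-D3(BJ)/def2-SVP. The transition state is early in both members.

The trifluoromethyl group stands on C2. The bond to look at now is O3-C2. In the optimised structures, O3-C2 at the transition state of the trifluoromethyl member, 2.00 Å, is shorter than that bond at the transition state of the hydrogen member, 2.21 Å. The other new bond is C1-O7, and the hydrogen member shows C1-O7 at 2.17 Å at the transition state of the hydrogen member. The trifluoromethyl member shows C1-O7 at 2.14 Å at the transition state of the trifluoromethyl member.

Setting the two new bonds against each other in one member, O3-C2 at the transition state of the hydrogen member, 2.21 Å, is longer than C1-O7, 2.17 Å. In the other member, O3-C2 at the transition state of the trifluoromethyl member, 2.00 Å, is shorter than C1-O7, 2.14 Å.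

Now the atoms of the aldehyde group. At its carbon, the charge on C2 at the transition state of the hydrogen member, 0.17 e, is more negative than that at the transition state of the trifluoromethyl member, 0.25 e. At its oxygen, the charge on O7 at the transition state of the trifluoromethyl member, -0.43 e, is more negative than that at the transition state of the hydrogen member, -0.39 e. On the side of the other partner, the two members are about the same in the charge on O3 and the charge on C1, all at the transition state.

At the end of the step, the reaction energy in electronic energy between the separate, relaxed molecules of the two sides at ωB97M-V/def2-TZVP//B3LYP-D3(BJ)/def2-SVP in the gas phase for the trifluoromethyl member, -32.8 kcal/mol, is higher than that for the hydrogen member, -35.0 kcal/mol.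

Does the barrier go along with the O3-C2 distance at the transition state?

In this pair the lower barrier in electronic energy above the separated molecules at ωB97M-V/def2-TZVP//B3LYP-D3(BJ)/def2-SVP in the gas phase goes with the shorter O3-C2 distance at the transition state.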